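Notes to self on a pair of aldehyde fragmentations. Read the drawings before anything else. The amino member is `C[C:5](N)([CH:4]=O)[CH3:9]>>C[C:5](N)=[CH2:9].O=[CH2:4]`, and the hydrogen member is `C[CH:5]([CH:4]=O)[CH3:9]>>C[CH:5]=[CH2:9].O=[CH2:4]`. In both reactants C5 carries the aldehyde carbon C4, the methyl carbon C9 with H9 on it, and a second methyl group that takes no part. The fourth place on C5 is the only thing that varies: an amino group in one reactant, a plain hydrogen in the other. That puts the change directly on a reacting atom, the one whose bond to the aldehyde group is given up.

What must happen is the same in both drawings. C4-H9 forms, C9-H9 breaks, C5-C4 breaks, and C5-C9 rises to a double bond. The products are formaldehyde plus an alkene. The reacting atoms C9, H9, C4 and C5 form a ring of four atoms at the transition state.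

Now the blind forecast, made from the structures alone. The forecaster pictured H9 as hydride-like when it goes over to the aldehyde carbon. It reasoned that the electrons of the bond between C5 and C4 would go with C4, which should leave C5 short of electrons. The forecaster argued that the nitrogen lone pair could feed into that centre, which a hydrogen could not do. It also expected the amino group to weaken the breaking carbon-carbon bond in the reactant and to conjugate with the new double bond in the product. On both counts the forecaster expected the amino member to have the clearly lower barrier.

Conventions before any energy: barriers are counted from the reactant as the data set optimised it on its own; unless something else is named they are given in electronic energy, in the gas phase, at B3LYP-D3/TZVP. The energies are the RGD1 data set's own, at B3LYP-D3/TZVP; the set assigned each saddle point to its reaction with a trained classifier and reports no path followed from any of them at a DFT level; bond orders and charges are ours, at B3LYP-D3(BJ)/def2-SVP on the data set's geometries.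

On which member sits where: the blind forecast that the amino member would have the lower barrier holds: the barrier in electronic energy at B3LYP-D3/TZVP in the gas phase (above the reactant as the data set optimised it on its own) for the amino member, 74.2 kcal/mol, is lower than that for the hydrogen member, 78.8 kcal/mol. The difference itself: the barrier in electronic energy at B3LYP-D3/TZVP in the gas phase (above the reactant as the data set optimised it on its own) of the amino member lies 4.6 kcal/mol below that of the hydrogen member. As for its size, the blind forecast of 8.0 kcal/mol for the gap by which the amino member would lie below the other, both barriers taken in electronic energy at B3LYP-D3/TZVP in the gas phase (above the reactant as the data set optimised it on its own), came out 3.4 kcal/mol too large.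

Where each step comes out in energy is worth noting beside that: the reaction energy in electronic energy at B3LYP-D3/TZVP in the gas phase (between the molecules of the two sides, each as the data set optimised it on its own) for the amino member, 23.8 kcal/mol, is lower than that for the hydrogen member, 30.6 kcal/mol.

Next the two saddle points, bond by bond. One more convention for this part: the charges are IAO charges and the bond orders are of Wiberg's kind, in the IAO basis, at B3LYP-D3(BJ)/def2-SVP on the data set's geometries. The varied group stands on C5. The bond to ask about is C5-C4. For the amino member, at the transition state of the amino member, C4-H9 is further along than C5-C4, and C9-H9 is further along than C5-C4 at the transition state of the amino member. For the hydrogen member, at the transition state of the hydrogen member, C4-H9 is further along than C5-C4, and C9-H9 is further along than C5-C4 at the transition state of the hydrogen member. On position, the transition state is central in both members.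

What the pair shares goes into one line: the two members are about the same in the C4-H9 distance, the C5-C4 distance and the charge on C9, all at the transition state.

The charges on the other reacting atoms come next. At the substituted carbon, the charge on C5 at the transition state of the amino member, 0.10 e, is more positive than that at the transition state of the hydrogen member, -0.16 e. At the aldehyde carbon, the charge on C4 at the transition state of the amino member, 0.10 e, is more negative than that at the transition state of the hydrogen member, 0.14 e. For the hydrogen that changes hands, the charge on H9 at the transition state of the amino member, 0.12 e, is more positive than that at the transition state of the hydrogen member, 0.09 e. Both charges are positive, so by this measure the forecaster's picture of H9 as hydride-like does not hold.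

That leaves one length. Within the amino member, C9-H9 at the transition state of the amino member, 1.56 Å, is longer than C4-H9, 1.25 Å; within the hydrogen member, C9-H9 at the transition state of the hydrogen member, 1.64 Å, is longer than C4-H9, 1.25 Å. Side by side, C9-H9 at the transition state of the amino member, 1.56 Å, is shorter than that bond at the transition state of the hydrogen member, 1.64 Å.

Does that distance go along with the barrier here?

In this pair the lower barrier in electronic energy at B3LYP-D3/TZVP in the gas phase goes with the shorter C9-H9 distance at the transition state.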